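In `[H]/N=[C:2]1\O[C@H](C)[C@@H:9]1[NH2:3]>>[H]/N=[C:2]1\O[C@H](C)[CH-:9][NH2+:3]1`, C2-N3 forms. C2-C9 breaks in the same step. This step is classed by the bonds that change in it: a carbon-nitrogen bond forms and a carbon-carbon bond breaks; the other members are steps that start from one molecule, taken from two public data sets and computed anew, that share this pattern. Membership goes by the changing bonds and by which of them share an atom, not by what else the molecule bears; the largest member has 10 non-hydrogen atoms. The reactant `[H]/N=[C:2]1\O[C@H](C)[C@@H:9]1[NH2:3]` is a neutral four-membered ring made up of C2, a ring oxygen, a carbon carrying a methyl group and one hydrogen, and C9. C2 bears an exocyclic imino group, a double bond to a nitrogen with one hydrogen, and has single bonds to the ring oxygen and to C9. C9 carries one hydrogen and an amino group, whose nitrogen is N3; this nitrogen holds two hydrogens and is bonded to C9 alone. The bond that forms and the bond that breaks share C2, and C9 and N3 are neighbours, which leaves C2 exchanging C9 for N3 as its bonding partner. The product `[H]/N=[C:2]1/[NH2+:3][CH-:9][C@@H](C)O1` has a new five-membered ring in which N3 stands between C2 and C9. N3 now bears two hydrogens and a formal positive charge, and C9 bears one hydrogen and a formal negative charge. The drawing of the reactant gives C9 a defined configuration; that of the product gives it none. On geometries from B3LYP-D3(BJ)/def2-SVP throughout: electronic energies in the gas phase, with barriers from the minimum at the reactant end of the path. The barrier of this step: 67.5 kcal/mol at B3LYP-D3(BJ)/def2-SVP; 67.7 kcal/mol at ωB97M-V/def2-TZVP; the move, +0.2 kcal/mol. In its class, 297 steps computed alike, the same change comes to -1.9 kcal/mol in the median and to between -5.2 kcal/mol and +5.7 kcal/mol in eight of ten: this step lies inside that span. Here the allowance outweighs the class's median move, -1.9 kcal/mol; take the barrier at B3LYP-D3(BJ)/def2-SVP of a next step computed alike and add the median of its class; the barrier at ωB97M-V/def2-TZVP should lie within 7.6 kcal/mol of that: the sum lay that near in eight of ten or more of the steps counted. With nothing added this step's barriers at B3LYP-D3(BJ)/def2-SVP and at ωB97M-V/def2-TZVP lie 0.2 kcal/mol apart; once the median is added the distance is 2.1 kcal/mol (the sum: 65.6 kcal/mol): within the allowance; here the barrier at B3LYP-D3(BJ)/def2-SVP taken as it is lies nearer than the sum. This step belongs to the 297 steps counted.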